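`C=CC[N:3]=[N+:5]=[N-:9].c1coc(C[C:6]#[CH:4])n1`

Next to the reacting atoms sit an allyl group on N3 and, on C6, a methylene group that leads to an oxazole ring, while C4 bears a hydrogen: `C=CC[N:3]=[N+:5]=[N-:9].c1coc(C[C:6]#[CH:4])n1>>C=CC[n:3]1[n:5][n:9][cH:4][c:6]1Cc1ncco1`. As drawn, from left to right, this step is a 1,3-dipolar cycloaddition of an azide to an alkyne. The left side holds two molecules. The azide is `C=CC[N:3]=[N+:5]=[N-:9]`: N5 in the middle of its three-nitrogen chain carries the formal plus charge, and N9 at the open end carries the formal minus charge and has no substituent. The alkyne is `[CH:4]#[C:6]Cc1ncco1`, and its two ends differ. The methylene group on C6 joins the oxazole at the ring carbon that lies between the ring oxygen and the ring nitrogen. The right side holds one molecule, the triazole `C=CC[n:3]1[n:5][n:9][cH:4][c:6]1Cc1ncco1`, with a five-membered ring of three nitrogens and two carbons and no formal charges. Two bonds form: N3-C6 joins the allyl-bearing nitrogen to the methylene-bearing carbon, and N9-C4 joins the open end of the azide to the hydrogen-bearing carbon. No bond is gone outright. N3-N5 and N5-N9, drawn double in the azide, and C6-C4, drawn triple in the alkyne, all end up as bonds of the new ring. Geometries, harmonic frequencies and energies are all computed at B3LYP-D3(BJ)/def2-SVP in the gas phase; in this class two molecules become one; both reaction energies are taken between the separate, relaxed molecules of the two sides, the reactant side's energy being taken off the product side's; each species counts as an ideal gas at 1 atm, 298.15 K. For this step the calculation gives a reaction energy of -79.6 kcal/mol in electronic energy and of -59.8 kcal/mol in free energy: its correction is +19.8 kcal/mol. Two molecules end as one, so free motion has turned into vibration: the entropy term alone comes to +15.8 kcal/mol; zero-point energy and thermal enthalpy make up the other +4.0 kcal/mol of the correction. Across all classes, over 22,021 computed steps in which two molecules become one (none larger than 28 non-hydrogen atoms), the corrections have their median at +18.1 kcal/mol; +16.1 kcal/mol to +19.7 kcal/mol holds four in five; for a similar step of a class not counted here: add 18.1 kcal/mol to its electronic reaction energy; margin 2.0 kcal/mol. That count is mostly of cycloadditions, though, and a whole class of any kind can lie outside its margin, often at about 15 kcal/mol. Set apart as this class, 427 counted steps show a median correction of +18.3 kcal/mol, with +16.9 kcal/mol to +19.8 kcal/mol for four in five; this step lies at the upper end of that range. With the class known, add 18.3 kcal/mol to a further step's electronic reaction energy to get the one in free energy, with a margin of 1.5 kcal/mol (how far that range reaches from its median); the margins told here describe the correction's spread, not the reaction energy's accuracy. This step by the coarser rule: -61.5 kcal/mol, against -59.8 kcal/mol from the calculation, a gap of 1.7 kcal/mol, inside that rule's margin of 2.0 kcal/mol. The class's rule yields -79.6 kcal/mol plus 18.3 kcal/mol, that is -61.3 kcal/mol, and leaves 1.5 kcal/mol to the computed -59.8 kcal/mol: inside the class's margin of 1.5 kcal/mol; here the class's rule comes nearer.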